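Take the first thought of a forecaster who sees only the structures, and set the drawing in front of you: `C1CCC[NH+:5]1[C@](OCC(F)(F)F)(C1N2C([C@H]([C@H]2CCC=1S(C)(=O)=O)NC(=O)COc1ccccc1)=O)[O-:9].c1ccc[c:2](=[O:8])[nH:7]1>>c1ccccc1OCC(=O)N[C@@H]1C(=O)N2[C@@H]1CCC(=C2[C@](OCC(F)(F)F)([OH:9])[N:5]1CCCC1)S(C)(=O)=O.c1c[c:2]([OH:8])[n:7]cc1`. The forecaster thought at once of the pyridone as a shuttle with two working ends. The change drawn is a proton relay through 2-pyridone that turns a zwitterionic tetrahedral adduct into the neutral form.

Read the drawing with care. One carbon carries O9, with a negative charge, and N5, a nitrogen of a five-membered ring that bears H5 and a positive charge. In the pyridone, H7 is bonded to N7 and O8 is double-bonded to C2. Which bonds must change? Two bonds form, O9-H7 and H5-O8, and two break, N5-H5 and N7-H7.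

How high should the barrier be? The forecaster reasoned that the charge-separated adduct would be poorly stabilised in the gas phase. It argued that the alkoxide would be a strong base and the ammonium a good acid. It concluded that neutralising both charges would be strongly downhill, and that this alone would mean an early, low barrier. It pictured the reactants as tightly held together with a proton partly shifted, and it judged that reaching the transition state would need only a little energy.

And how far should each proton have moved? The forecaster reasoned that O9 would pull H7 first. That should leave N7-H7 clearly stretched at the transition state. The forecaster thought the transfer of H5 would lag. It reasoned that O8 would become strongly basic only once the pyridone had lost H7. H5-O8 should therefore stay long, with H5 on N5.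

Now you can turn to the numbers. Both geometries and energies come from OrbMol v2 (a neural network potential). Numbers mean gas-phase electronic energy, measured from the minimum on the reactant side; in that minimum the molecules form a single complex.

How high is the climb? The step has a barrier that comes to 6.0 kcal/mol. The blind guess of 3.0 kcal/mol for the barrier proved 3.0 kcal/mol too low. Next comes a reaction energy of -1.3 kcal/mol from the first minimum to the last, the products lying together as one complex. At this level, and from complex to complex, the step is less downhill than the forecaster expected. The barrier starts from a single arrangement and conformer of the partners, and a lower one is not ruled out.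

What does the saddle point look like? Take the pyridone's nitrogen first: you have an N7-H7 length of 1.04 Å at the reactant end of the path, and the optimised saddle point shows N7-H7 of length 1.23 Å at the transition state. The forecast of 1.25 Å for N7-H7 was 0.02 Å too long.

What about the other bond that breaks? The reactant has N5-H5 of length 1.05 Å in the path's first minimum, and the saddle point has an N5-H5 distance of 1.30 Å at the transition state. N5-H5 at the saddle point, 1.30 Å, is longer than N7-H7, 1.23 Å. To compare these bonds in another currency, you need one definition: the Wiberg bond orders stem from GFN2-xTB. The saddle point carries an N5-H5 bond order of 0.41 at the saddle and an N7-H7 bond order of 0.49.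

Now the two bonds that form, O9-H7 and H5-O8. At the saddle point you find an O9-H7 bond order of 0.38 and an H5-O8 bond order of 0.45. Inside the pyridone, the same structure has an O8-C2 bond order of 1.28.

What of the lengths on this side? The product has O9-H7 of length 1.00 Å at the path's end, and the saddle point has O9-H7 measuring 1.24 Å in the transition state. For the pyridone's oxygen, the product shows an H5-O8 separation of 1.00 Å in the path's last minimum, and the saddle point shows H5-O8 at 1.20 Å in the transition state. The guess of 1.50 Å for H5-O8 turned out 0.30 Å too long. The guess that H5 would lag behind H7 did not hold: by these lengths and bond orders, H5 is slightly ahead. The potential aims to copy ωB97M-V/def2-TZVPD. To agree with DFT on like steps, the energy of the saddle point was lowered by three tenths of a kcal/mol. Electronic energies include no zero-point energy, while a hydrogen moves in this step.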